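What is there at the reactant end, with every bond still as drawn? Two separate molecules. One is `C=C[C:3]#[N+:8][O-:5]`, a chain in which a vinyl group sits on C3, C3 is triply bonded to a positively charged N8, and N8 carries the negatively charged O5. The other is `O=C1C=CC(=O)[CH:2]=[C:9]1F`, a six-membered ring with two carbonyl groups, in which C9 bears the fluorine and is doubly bonded to C2, a carbon that carries one hydrogen. The product is `C=C[C:3]1=[N:8][O:5][C@@H:2]2C(=O)C=CC(=O)[C@:9]12F`.

What has to change to get from one drawing to the other? C3-C9 forms. O5-C2 forms. C3-N8 drops to a double bond, and C9-C2 drops to a single bond. The atoms C3, N8, O5, C2 and C9 then make up a new five-membered ring, joined to the six-membered one along C9-C2.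

A drawing settles nothing about the course. Three things have to be known. Where on the path does the transition state lie? How high is it? And does the change run through in one go or with a pause on the way?

No figure is worth anything until its terms are fixed. On the energies, energies are given in electronic energy at B3LYP-D3(BJ)/def2-SVP in the gas phase, unless something else is named, and a barrier is counted from the complex of the two partners. On the bonding measures, the bond orders are of Wiberg's kind, in the IAO basis and the charges are IAO charges.

Now to the two gaps that must close, between C3 and C9 and between O5 and C2. What separates these atoms at a point on the reactant side of the stretch, and what has been paid in energy there? In the calculation, at 24% of the stretch of the path in which the bonds change the electronic energy at B3LYP-D3(BJ)/def2-SVP in the gas phase is 15.8 kcal/mol above the complex of the two partners, with C3-C9 at 2.27 Å (bond order 0.18), O5-C2 at 2.35 Å (0.14).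

Where, then, is the top? According to the computed path, the transition state lies at 39% of the stretch of the path in which the bonds change. As a verdict on its character, judged by how far the bond changes have come, the transition state is early.

How high is that top? The geometry's own method yields an 18.1 kcal/mol barrier in electronic energy above the complex of the two partners at B3LYP-D3(BJ)/def2-SVP in the gas phase. A sceptic asks whether a second method on the same geometry tells another tale, and that check returns a 20.3 kcal/mol barrier in electronic energy above the complex of the two partners at ωB97M-V/def2-TZVP//B3LYP-D3(BJ)/def2-SVP in the gas phase.

How does each new bond pace its change? For the carbon-carbon bond, C3-C9 reaches half of its change at 47% of the stretch of the path in which the bonds change. For the oxygen-carbon bond, O5-C2 reaches half of its change at 58% of that stretch.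

Is there any resting place between the two ends? On this, the path runs in one stage.

What remains is to look beyond the top, at the same two distances and at the energy on the product side. There, at 73% of the stretch of the path in which the bonds change the electronic energy at B3LYP-D3(BJ)/def2-SVP in the gas phase is 2.8 kcal/mol above the complex of the two partners, with C3-C9 at 1.69 Å (bond order 0.81), O5-C2 at 1.93 Å (0.60).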